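Which bonds have to be made, and which lost, in `CC(C)C[C@@H]([C@@H](CNCCC(C)C)S)NC(c1ccc(cc1)-[c:2]1[n:3][n:11][c:1](C)[n:4][n:9]1)=O.[CH:5]1CC[CH:7]=1>>[N:9]1=[N:4][C@:1]2([C@H:5]3[C@H:7](CC3)[C@:2]1(c1ccc(cc1)C(=O)N[C@H]([C@@H](CNCCC(C)C)S)CC(C)C)[N:3]=[N:11]2)C`? C2-C7 and C1-C5 are new bonds. C7-C5 becomes single. N9-C2 and C2-N3 each drop to a single bond, as do C1-N4 and C1-N11, while N4-N9 and N3-N11 each rise to a double bond. The drawing shows a cycloaddition of an alkene to a tetrazine, as far as the bicycle that still holds nitrogen.

What sits on the reacting atoms? C1 carries a methyl group, and C2 carries the benzene ring that leads to the amide. C5 and C7 each carry one hydrogen. The cyclobutene is a four-membered ring. The neural network potential OrbMol v2 gave the geometries and energies. The potential was trained to match ωB97M-V/def2-TZVPD. Geometries and energies both carry a correction from a small network taught on related steps at the potential's target DFT level.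

Are the new bonds of equal length at the transition state? C1-C5 at the transition state, 2.11 Å, is shorter than C2-C7, 2.18 Å. A yardstick is needed for those figures, and the product supplies it: the optimised structure has C2-C7 at 1.55 Å at the product end, and C1-C5 measuring 1.54 Å at the end of the path.

Lengths alone leave the bonding open. Throughout, GFN2-xTB yielded both the charges and the Wiberg bond orders. What do the new bonds amount to at the transition state? The computation yields a bond order of 0.27 for C2-C7 at the transition state and a bond order of 0.32 for C1-C5. And the old double bond of the cyclobutene? It shows a bond order of 1.52 for C7-C5. What of the ring of the substrate? Around C2 the computed values are a bond order of 1.23 for N9-C2 and a bond order of 1.24 for C2-N3; around C1 they are a bond order of 1.22 for C1-N4 and a bond order of 1.23 for C1-N11. Between the nitrogens stand a bond order of 1.55 for N4-N9 and a bond order of 1.54 for N3-N11.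

Which partner gives electrons? The cyclobutene has given up electron density at the transition state, and the substrate has taken up electron density at the saddle point.

Now the energy has to be known. For what comes next, counting starts at the separate molecules, in gas-phase electronic energy. How high is the climb? It comes out as an 8.7 kcal/mol barrier. Where does the step end? The balance is a -29.4 kcal/mol reaction energy between the isolated, relaxed molecules of both sides. The path was followed from a single initial conformer.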